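`O=[C:13](O[NH:11][C:3](=O)O)[NH2:9]>>O=[C:3](O)[NH2:9].O=[C:13]1O[NH:11]1` and `O=C[C@H:1]1[C@@H](O)[CH2:5][NH:2]1>>[H][H].[O-]C=[C:1]1[C@@H](O)[CH+:5][NH:2]1` are two computed reactions of two unrelated molecules; the first is an exchange of partners among carbon and nitrogen atoms, the second the departure of a hydrogen molecule from a ring.

The first reaction starts from `O=[C:13](O[NH:11][C:3](=O)O)[NH2:9]`, an open chain with two carbonyl carbons. C13 is a carbonyl carbon that carries the amino nitrogen N9 on one side and a chain oxygen on the other. That oxygen is bonded to N11, a nitrogen with one hydrogen. N11 is bonded in turn to C3, the carbon of a carboxylic acid group with its own carbonyl oxygen and hydroxyl group. N9 carries two hydrogens, and the hydroxyl oxygen carries one. Four bonds change, all among C3, N9, N11 and C13. N11-C13 forms and C3-N9 forms; C13-N9 breaks and N11-C3 breaks. In effect the two nitrogens trade their carbons: N9 moves from C13 to C3, and N11 moves from C3 to C13. At the saddle point the reacting atoms form a ring of four atoms. N11 is tied to C13 through the chain oxygen from the start, and the new bond between them closes a cycle. One product, `O=[C:13]1O[NH:11]1`, is that cycle. It is a ring of three atoms: a carbonyl carbon, an oxygen and a nitrogen with its hydrogen. The other product, `O=[C:3](O)[NH2:9]`, is carbamic acid: the acid group of C3, now bonded to the amino nitrogen N9. All four bonds to hydrogen stand in the products where they stood in the reactant. What does the passage over the ring of four demand? Each barrier is counted from the minimum at the reactant end of the path; all stand at ωB97M-V/def2-TZVP on geometries from B3LYP-D3(BJ)/def2-SVP in the gas phase. A frequency calculation at B3LYP-D3(BJ)/def2-SVP gives the zero-point and thermal terms; the temperature is 298.15 K. The first reaction's barrier in kcal/mol: electronic energy 75.7; with zero-point energy 73.9; enthalpy 73.2; free energy (harmonic, 1 atm) 75.3; free energy (low modes after Grimme, 1 M) 74.9.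

The second reaction starts from `O=C[C@H:1]1[C@@H](O)[CH2:5][NH:2]1`, an azetidine: a saturated ring of four atoms made of one nitrogen and three carbons. N2, the ring nitrogen, carries one hydrogen and is bonded to both C1 and C5. C1 bears a formyl group and the hydrogen H1. C5 is a methylene carbon with H5 and one other hydrogen. The remaining ring carbon, between C1 and C5, bears a hydroxyl group and a hydrogen. The formyl carbon and the hydroxyl oxygen carry one hydrogen each. The bonds to hydrogen that change are three. C5-H5 breaks, C1-H1 breaks and H5-H1 forms. The two hydrogens come from the two carbons that flank N2 and leave joined to each other, `[H][H]`. What stays is `[O-]C=[C:1]1[C@@H](O)[CH+:5][NH:2]1`, with the ring intact. In it C1 is drawn with a double bond to the former formyl carbon, whose oxygen is now singly bonded and has a negative formal charge, and C5, left with one hydrogen, has a positive formal charge. The hydroxyl group and the hydrogen on N2 are untouched. Five bonds to hydrogen remain in the ring product. For the second reaction, in kcal/mol: 77.3 in electronic energy, 72.3 with zero-point energy, 72.0 as an enthalpy, 72.8 as a free energy (harmonic, 1 atm), 72.6 as a free energy (low modes after Grimme, 1 M). From 1 atm to 1 M neither free-energy barrier moves: in each reaction one species becomes one saddle point. Apart from the standard state, the last step moves the first reaction's barrier by about -0.5 and the second's by about -0.2 kcal/mol: the low modes' treatment after Grimme.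

Side by side, the drawings have several things in common. Each reactant is a single neutral molecule built of carbon, nitrogen, oxygen and hydrogen, each holds a carbonyl group, a hydroxyl group and a nitrogen with hydrogen on it, and each ends in two fragments. They part elsewhere. The reactant of the first reaction is a chain, and a ring appears among its products; the reactant of the second reaction is a ring from the outset and stays one. The first reaction forms two bonds and breaks two, all between carbon and nitrogen; the second forms one bond and breaks two, and every one of them ends at a hydrogen. The products of the first reaction are drawn free of formal charges, the ring product of the second with one of each sign. Read off the two drawings, one or more of the bonds that form or break in the second reaction end at a hydrogen atom, in the first reaction none does; both start from one molecule and end as more than one. Between the trade of two nitrogens and the departure of a hydrogen molecule, in electronic energy the second reaction's barrier is the higher by 1.6 kcal/mol; in free energy (low modes after Grimme, 1 M) the first reaction's is, by 2.3 kcal/mol: the order has turned round. Among exchanges of carbon and nitrogen partners through a ring of four, the first reaction's zero-point step, -1.8 kcal/mol, lies between the first and the last tenth of the 2,894 reactions from one molecule with no hydrogen among the atoms whose bonds form or break, whose changing bonds close a ring of four: median -1.9, first and last tenth -3.3 and -0.8 kcal/mol. For the azetidine that gives up H5 and H1 from carbon, -5.0 kcal/mol is the second reaction's zero-point step; the 184 reactions from one molecule, where two hydrogens leave carbon as a hydrogen molecule, have a median of -6.3, with the first tenth at -7.2 and the last at -5.0 kcal/mol: it lies just at the last. Computed for the chain and for the ring alike, adding zero-point energy moves the second reaction's barrier by -5.0 and the first reaction's by -1.8 kcal/mol: the second reaction's step is the lower by 3.2 kcal/mol. The hydrogens counted off the drawings return in the computed spectra: the first reaction has four modes above 2,500 cm-1 in the reactant and four at the saddle point; the second has seven and five; in both the first count equals the number of bonds to hydrogen atoms. C5-H5 and C1-H1, the two bonds to hydrogen that break, belong to the second reaction, and the modes above 2,500 cm-1 move the first reaction's barrier by -0.5 and the second's by -8.2 kcal/mol: the second reaction's part is the lower by 7.7 kcal/mol; all other modes together move the first's by -1.3 and the second's by +3.2 kcal/mol. As in 78 of 100 pairs of this kind, the reaction with a hydrogen among the atoms whose bonds form or break has the lower zero-point step. The modes above 2,500 cm-1 are the stretches of the bonds to hydrogen; in the second reaction the two bonds to hydrogen that break have no such stretch at the saddle point, and these stretches' zero-point energy comes off the barrier.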